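`N1[CH2:3][C@@H:7]1[CH2:5][CH:2]=[O:6]`

Look at the ring of atoms in which the bonds change: at the saddle point the reacting atoms O6, C2, C5, C7, C3 and H3 form a ring of six. You can trace it in the labelled reaction `N1[CH2:3][C@@H:7]1[CH2:5][CH:2]=[O:6]>>N1[CH:3]=[CH:7]1.[OH:6][CH:2]=[CH2:5]`. The reactant `[O:6]=[CH:2][CH2:5][C@H:7]1[CH2:3]N1` carries an aldehyde group on a methylene carbon, C5, and that carbon hangs on C7 of the three-membered nitrogen ring. What has to happen? H3 leaves C3 for the carbonyl oxygen: C3-H3 breaks and O6-H3 forms. C5-C7 breaks, so the molecule falls into two fragments. In the drawn structures C7-C3 rises to a double bond, C2-C5 rises to a double bond, and O6-C2 drops to a single bond. The fragments are `C1=CN1` and `C=CO`.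

Now you need a convention for the energies. For what comes next, the level is B3LYP-D3(BJ)/def2-SVP in the gas phase and the energies are given in electronic energy, unless something else is named; a barrier is counted from the minimum at the reactant end of the path. The saddle point and the minima on both sides of it were optimised there, and every other level is a single point on those geometries.

Here are your questions. How much does the barrier move when the level changes? Which way does it move? How high is it at each level?

Take the shifts one level at a time, starting with the change of name that touches only the dispersion term. The calculation gives that going from B3LYP-D3(BJ)/def2-SVP to B3LYP/def2-SVP//B3LYP-D3(BJ)/def2-SVP, in electronic energy in the gas phase, raises the barrier, counted from the minimum at the reactant end of the path, by 1.2 kcal/mol. And the other level? Here the calculation gives that going from B3LYP-D3(BJ)/def2-SVP to M06-2X/def2-TZVP//B3LYP-D3(BJ)/def2-SVP, in electronic energy in the gas phase, raises the barrier, counted from the minimum at the reactant end of the path, by 2.8 kcal/mol.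

Now the barriers themselves, in the same order of levels. By the calculation, with the saddle point and the minima on both sides kept as optimised at B3LYP-D3(BJ)/def2-SVP, the barrier in electronic energy above the minimum at the reactant end of the path in the gas phase comes to 82.9 kcal/mol at B3LYP-D3(BJ)/def2-SVP, 84.1 kcal/mol at B3LYP/def2-SVP and 85.6 kcal/mol at M06-2X/def2-TZVP.

What about the energy between the two ends of the path? At the geometry's own level the calculation gives a 63.1 kcal/mol reaction energy in electronic energy between the minima at the two ends of the path at B3LYP-D3(BJ)/def2-SVP in the gas phase. Next comes a 62.9 kcal/mol reaction energy in electronic energy between the minima at the two ends of the path at B3LYP/def2-SVP//B3LYP-D3(BJ)/def2-SVP in the gas phase. The remaining level yields a 62.1 kcal/mol reaction energy in electronic energy between the minima at the two ends of the path at M06-2X/def2-TZVP//B3LYP-D3(BJ)/def2-SVP in the gas phase.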